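The question is how high the barrier stands on each of the four paths by which `COc1ccco1` adds to `C=CC(N)=O`, and what distinguishes their transition states.

In the ring of `CO[c:5]1o[cH:8][cH:2][cH:6]1`, the two carbons joined to the ring oxygen are the termini that react, C5 and C8. C5 carries the methoxy group and C8 carries a hydrogen, while C6 and C2 complete the ring between them. The alkene `NC(=O)[CH:9]=[CH2:3]` has two carbons to offer: C9 carries the amide group, and C3 is a bare methylene end. Two bonds form on every path, one to each end of the alkene, and the reacting atoms C5, C6, C2, C8, C3 and C9 make up a ring of six atoms at the transition state.

The ends can be paired in two ways. In the meta pairing, `CO[c:5]1o[cH:8][cH:2][cH:6]1.NC(=O)[CH:9]=[CH2:3]>>CO[C@@:5]12O[C@@H:8]([CH:2]=[CH:6]1)[C@H:9](C(N)=O)[CH2:3]2`, C5-C3 and C8-C9 form, which joins the methoxy-bearing carbon to the methylene end and the amide-bearing carbon to C8. In the ortho pairing, `CO[c:5]1o[cH:8][cH:2][cH:6]1.NC(=O)[CH:9]=[CH2:3]>>CO[C@@:5]12O[C@@H:8]([CH:2]=[CH:6]1)[CH2:3][C@@H:9]2C(N)=O`, C5-C9 and C8-C3 form, which joins the carbons bearing the methoxy and amide groups directly. Each pairing comes as two paths with the same bonds and different names, exo and endo, and that gives exo meta, endo meta, exo ortho and endo ortho. In all four, C6-C2 rises to a double bond, and C5-C6, C2-C8 and C3-C9 each drop to a single bond. The ring oxygen stays bonded to C5 and C8 and ends up as a bridge.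

From these structures the forecaster reasoned that the methoxy group would concentrate electron density at C8. It reasoned that the amide group would leave C3 as the best-accepting end. The forecaster expected that the bond uniting C8 with C3 would be preferred, and that both ortho paths would lie below both meta paths. The forecaster expected that within each pairing the endo path would come out ahead, since the amide carbonyl should gain stabilization from overlap with the developing double bond between C2 and C6. The forecaster judged that the barriers would rise from endo ortho through exo ortho and endo meta to exo meta.

Energies are given in electronic energy at ωB97M-V/def2-TZVP//B3LYP-D3(BJ)/def2-SVP in the gas phase, unless something else is named, and a barrier is counted from the separated molecules. On the sequence of barriers, the blind forecast that the barriers would rise in the order the endo ortho path, the exo ortho path, the endo meta path and the exo meta path holds as far as the calculation tells them apart: in rising order of the barrier in electronic energy above the separated molecules at ωB97M-V/def2-TZVP//B3LYP-D3(BJ)/def2-SVP in the gas phase: the endo ortho path, 15.5 kcal/mol, and the exo ortho path, 15.8 kcal/mol, about the same; the exo meta path, 17.7 kcal/mol, and the endo meta path, 18.0 kcal/mol, about the same.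

These barriers belong to four saddle points, and the answer now turns to their geometry. The charges are IAO charges and the bond orders are of Wiberg's kind, in the IAO basis, at B3LYP-D3(BJ)/def2-SVP.

Take the ortho pairing. The exo ortho saddle point shows lengths of 2.60 Å for C5-C9 and 1.88 Å for C8-C3 at the transition state of the exo ortho path. Here at the transition state of the exo ortho path, C5-C9 is less advanced than C8-C3, and the transition state of the exo ortho path is early. The endo ortho saddle point shows lengths of 2.50 Å for C5-C9 and 1.92 Å for C8-C3 at the transition state of the endo ortho path. For this one, at the transition state of the endo ortho path, C8-C3 is further along than C5-C9, and the transition state of the endo ortho path is central.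

Now the meta pairing. C8-C9 at the transition state of the exo meta path, 2.19 Å, is longer than C5-C3, 2.03 Å, and the transition state of the exo meta path is central. On its endo counterpart, C5-C3 at the transition state of the endo meta path, 2.05 Å, is shorter than C8-C9, 2.20 Å, and the transition state of the endo meta path is central.

Setting the two ortho paths beside each other, the barrier in electronic energy above the separated molecules at ωB97M-V/def2-TZVP//B3LYP-D3(BJ)/def2-SVP in the gas phase of the endo ortho path and that of the exo ortho path lie 0.3 kcal/mol apart, which counts as about the same. The endo ortho path and the exo ortho path lie too close to name a winner. Between the pairings, the barrier in electronic energy above the separated molecules at ωB97M-V/def2-TZVP//B3LYP-D3(BJ)/def2-SVP in the gas phase of the endo ortho path lies 2.2 kcal/mol below that of the exo meta path. The barrier in electronic energy above the separated molecules at ωB97M-V/def2-TZVP//B3LYP-D3(BJ)/def2-SVP in the gas phase of the endo meta path lies 2.5 kcal/mol above that of the endo ortho path.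

For the methoxy-bearing carbon, in rising order of the charge on C5 at the transition state: the endo meta path, 0.38 e, and the exo meta path, 0.38 e, and the endo ortho path, 0.39 e, about the same; the exo ortho path, 0.42 e.

Turning to the four products, in rising order of the reaction energy in electronic energy between the separate, relaxed molecules of the two sides at ωB97M-V/def2-TZVP//B3LYP-D3(BJ)/def2-SVP in the gas phase: the endo ortho path, -20.9 kcal/mol; the exo ortho path, -19.4 kcal/mol; the endo meta path, -18.3 kcal/mol; the exo meta path, -16.5 kcal/mol.

Does the reaction energy go along with the barrier here?

Among the four paths, in every pair that differs in both, the lower barrier in electronic energy above the separated molecules at ωB97M-V/def2-TZVP//B3LYP-D3(BJ)/def2-SVP in the gas phase goes with the lower reaction energy between the separate, relaxed molecules of the two sides.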